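The phenoxy member is drawn as `Cl[C:1]1=[C:4](Oc2ccccc2)[O:2][C:6](=[O:5])[C:7]1=[O:8]>>[O+:5]#[C-:6].Cl[C:1]([C:4](Oc1ccccc1)=[O:2])=[C:7]=[O:8]`, and the 4-acetylphenyl member as `CC(=O)c1ccc([C:4]2=[C:1](Cl)[C:7](=[O:8])[C:6](=[O:5])[O:2]2)cc1>>CC(=O)c1ccc([C:4]([C:1](Cl)=[C:7]=[O:8])=[O:2])cc1.[C-:6]#[O+:5]`. The pair shown is made of two reactions of a single class: from left to right as drawn, a loss of carbon monoxide from a furan-2,3-dione to an alpha-oxoketene each time.

Both left-hand sides hold the same five-membered ring, with one chlorine substituent and two adjacent carbonyl groups. The ring atoms, in sequence, are C1, which bears the chlorine; C7, which bears O8; C6, which bears O5; the ring oxygen O2; and C4, which is double-bonded to C1. Each right-hand side holds two molecules: carbon monoxide, made of C6 and O5, and an open-chain ketene, in which C7 carries O8 and is joined to C1, and C1 carries the chlorine and is joined to C4, which carries O2. Both reactions lose O2-C6 and C6-C7, so the ring opens and C6 leaves with O5. In the same reaction, O2-C4 rises to a double bond, C7-C1 rises to a double bond, C1-C4 drops to a single bond and C6-O5 rises to a triple bond.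

The one group that is changed stands on C4. The phenoxy member has a phenoxy group there, attached through its oxygen; the 4-acetylphenyl member has a 4-acetylphenyl group, attached through a ring carbon. On each side of both reactions, the group therefore sits directly on an atom whose bonds change, and on the right-hand side it belongs to the ketene.

Reactants and products keep their gas-phase structures, and the solvent model is applied to these in a single-point calculation; the level B3LYP-D3(BJ)/def2-SVP and electronic energy are common to the four reaction energies; lower means further towards the negative; at 1.0 kcal/mol or less apart, two reaction energies are too close to call; for both members the reaction energy is taken between the separate, relaxed molecules of the two sides, right-hand side less left-hand side. The reaction energies in the gas phase are 13.4 kcal/mol (the phenoxy member) and 28.8 kcal/mol (the 4-acetylphenyl member); the two differ by 15.4 kcal/mol, with the phenoxy member the lower. In a conductor-like polarizable continuum model of acetonitrile the phenoxy member shows a reaction energy of 16.3 kcal/mol, the 4-acetylphenyl member one of 30.7 kcal/mol: the phenoxy member is lower in reaction energy by 14.4 kcal/mol. The 4-acetylphenyl member's reaction energy less the phenoxy member's equals the energy of an exchange on paper, in which the 4-acetylphenyl member's reaction runs forwards and the phenoxy member's backwards. The shifts from the gas phase to the conductor-like model of acetonitrile are +2.9 kcal/mol (the phenoxy member) and +1.9 kcal/mol (the 4-acetylphenyl member); the difference between the two changes by 1.0 kcal/mol, from +15.4 kcal/mol to +14.4 kcal/mol. From 235 reactions of this class 341 pairs were formed and counted: 0.4 kcal/mol is the median size of a difference's change, 1.7 kcal/mol that of a reaction energy's shift; in eight pairs out of ten the change is 1.0 kcal/mol or less; for the 196 pairs that can be ranked in the gas phase, the ranking in the conductor-like model of acetonitrile is the same in 185, reversed in 1 and too close to call in 10; that count includes this pair. If a further pair from the class is to be judged, take the difference as it stands in the gas phase and use that value in the conductor-like model of acetonitrile: eight pairs out of ten stay within 1.0 kcal/mol; of the 196 ranked pairs the ranking survives in 185; for a single reaction energy the median shift is 1.7 kcal/mol, two times the difference's 0.4 kcal/mol or more; agreement between the two settings is counted; the accuracy of the continuum model is a separate matter. Carried over unchanged, this pair's difference would be off by 1.0 kcal/mol, within the 1.0 kcal/mol allowed; and the phenoxy member keeps the lower reaction energy from the gas phase to the conductor-like model of acetonitrile.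

How often such an estimate holds was counted on some computed cases of the class; for further cases it may hold less often.

B3LYP-D3(BJ)/def2-SVP puts the gas-phase reaction energies too high: on the same geometries ωB97M-V/def2-TZVP gives +6.8 kcal/mol for the phenoxy member and +20.1 kcal/mol for the 4-acetylphenyl member.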